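Start with the two molecules as drawn. The first, `[CH:5]#[N+:2][O-:9]`, is a chain of three heavy atoms: C5 carries one hydrogen and is triply bonded to N2, which bears a formal positive charge, and N2 is joined to O9, which bears the formal negative charge. The second, `C[C:4](C)=[CH:7]C=O`, is an alkene with an uneven pair of ends. C4 carries two methyl groups. C7 carries one hydrogen and the aldehyde group.

In the product `C[C:4]1(C)[CH:5]=[N:2][O:9][C@H:7]1C=O` the carbon end of the chain is joined to the dimethyl carbon and the oxygen end to the carbon next to the aldehyde. Two bonds form: C5-C4 is a new bond and O9-C7 is a new bond. The bond C5-N2 drops to a double bond, and C4-C7 drops to a single bond. The product holds a five-membered ring, in which C4 is a quaternary carbon and C7 is a stereocentre that keeps the aldehyde group. At the saddle point the reacting atoms form a ring of five atoms, and the aldehyde's carbonyl group is s-cis to the reacting C4-C7 double bond.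

For anyone planning with such a result, the open questions are plain. How high is the barrier for this ring closure? How much energy is set free? And how far does the answer depend on the level that is named beside it?

The convention comes before any number: unless something else is named, an energy here is an electronic energy at B3LYP-D3(BJ)/def2-SVP in the gas phase, and a barrier is counted from the separated molecules. The structures of the saddle point and of the minima on both sides were optimised at that level, and every other level is a single point on those structures. For the geometry's own level the calculation finds an 11.5 kcal/mol barrier in electronic energy above the separated molecules at B3LYP-D3(BJ)/def2-SVP in the gas phase. Beside it stands a reaction energy in electronic energy between the separate, relaxed molecules of the two sides at B3LYP-D3(BJ)/def2-SVP in the gas phase that comes to -34.3 kcal/mol.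

Now the other levels, one name after another. The next one yields an 11.4 kcal/mol barrier in electronic energy above the separated molecules at PBE0-D3(BJ)/def2-SVP//B3LYP-D3(BJ)/def2-SVP in the gas phase. As for the shift, going from B3LYP-D3(BJ)/def2-SVP to PBE0-D3(BJ)/def2-SVP//B3LYP-D3(BJ)/def2-SVP, in electronic energy in the gas phase, moves the barrier, counted from the separated molecules, by 0.1 kcal/mol, which counts as about the same. Its reaction energy appears as a reaction energy in electronic energy between the separate, relaxed molecules of the two sides at PBE0-D3(BJ)/def2-SVP//B3LYP-D3(BJ)/def2-SVP in the gas phase that comes to -40.8 kcal/mol.

With the triple-zeta basis set the computed result is a 13.3 kcal/mol barrier in electronic energy above the separated molecules at PBE0-D3(BJ)/def2-TZVP//B3LYP-D3(BJ)/def2-SVP in the gas phase. Here going from B3LYP-D3(BJ)/def2-SVP to PBE0-D3(BJ)/def2-TZVP//B3LYP-D3(BJ)/def2-SVP, in electronic energy in the gas phase, raises the barrier, counted from the separated molecules, by 1.8 kcal/mol.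

Two range-separated levels remain. One has a 15.5 kcal/mol barrier in electronic energy above the separated molecules at ωB97X-D/def2-SVP//B3LYP-D3(BJ)/def2-SVP in the gas phase, and going from B3LYP-D3(BJ)/def2-SVP to ωB97X-D/def2-SVP//B3LYP-D3(BJ)/def2-SVP, in electronic energy in the gas phase, raises the barrier, counted from the separated molecules, by 4.0 kcal/mol. The other comes out with a 16.3 kcal/mol barrier in electronic energy above the separated molecules at ωB97M-V/def2-TZVP//B3LYP-D3(BJ)/def2-SVP in the gas phase. Against the geometry's own level, going from B3LYP-D3(BJ)/def2-SVP to ωB97M-V/def2-TZVP//B3LYP-D3(BJ)/def2-SVP, in electronic energy in the gas phase, raises the barrier, counted from the separated molecules, by 4.8 kcal/mol.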